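Which groups sit on or next to the reacting atoms in `C=CC[N+:5](=[CH2:1])[O-:2].N#C[C:4](C#N)=[CH2:9]>>C=CC[N:5]1[CH2:1][CH2:9][C:4](C#N)(C#N)[O:2]1`? On one side stands `C=CC[N+:5](=[CH2:1])[O-:2]`. Its nitrogen N5 carries a formal positive charge and three substituents: an allyl group, the methylene carbon C1 by a double bond, and the oxygen O2 by a single bond. O2 carries a formal negative charge. On the other side stands `[CH2:9]=[C:4](C#N)C#N`. There C9 is a bare methylene end, C4 bears two cyano groups, and a double bond joins C9 and C4.

Which atoms join up? The connectivity of the drawn product `C=CC[N:5]1[CH2:1][CH2:9][C:4](C#N)(C#N)[O:2]1` settles it: C1 is bound to C9, and O2 is bound to C4. The methylene end of one reactant meets the methylene end of the other, and the oxygen meets the carbon with the two cyano groups. C1-C9 forms and O2-C4 forms, and these are the two bonds that form.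

What becomes of the old bonds? C1-N5 drops to a single bond, and C9-C4 drops to a single bond. N5 and O2 remain neighbours, and neither carries a formal charge in the product. The cyano groups and the allyl group keep their bonds as drawn.

What ring results? The product ring runs from N5 through C1, C9, C4 and O2 back to N5, which makes five ring atoms, with the allyl group on N5 and both cyano groups on C4.

What shape does the step pass through? At the transition state the reacting atoms form a ring of five atoms: C1, C9, C4, O2 and N5.

How high is the barrier to this step?

Each number in a solvent rests on single points at the gas-phase geometries, in electronic energy at B3LYP-D3(BJ)/def2-SVP, and is set against the gas phase; the barrier is counted from the complex of the two partners; up to 0.5 kcal/mol counts as about the same.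

In the calculation the step has a barrier of 6.2 kcal/mol in the gas phase.

For acetonitrile, the conductor-like model lowers the barrier by 2.4 kcal/mol; SMD lowers it by 3.4 kcal/mol.

For toluene, the conductor-like model lowers the barrier by 1.3 kcal/mol; SMD lowers it by 1.6 kcal/mol.

Of the two solvents in the conductor-like model, acetonitrile gives the lower barrier, by 1.1 kcal/mol.

By charge is meant the IAO charge.

The labelled atoms are the methylene carbon C1, the oxygen O2 and the nitrogen N5 of the allyl-bearing reactant, with the alkene carbons C9 and C4 of the dicyano reactant; at them C1-C9 forms, O2-C4 forms, C1-N5 drops to a single bond and C9-C4 drops to a single bond.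

At the transition state the labelled atoms bear 0.18 e less charge, signs aside, than at the reactant end of the path.

In every 100 steps computed alike whose labelled atoms bear over 0.10 e less charge, signs aside, at the transition state, acetonitrile in the conductor-like model lowers the barrier in 31, raises it in 33 and leaves it about the same in 36: this step belongs to the 31 with the lower barrier; in SMD acetonitrile lowers this step's barrier.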